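Two bonds have to be made in `COc1ccc([C:3]#[N+:2][CH2-:7])cc1.N#C[C:9]#[C:6]C#N>>COc1ccc([C:3]2=[N:2][CH2:7][C:6](C#N)=[C:9]2C#N)cc1`: C3-C9 and C7-C6; the drawing shows no bond that is broken outright. The step drawn here, read from left to right, is a 1,3-dipolar cycloaddition of a nitrile ylide to an alkyne. The ylide is `[CH2-:7][N+:2]#[C:3]c1ccc(OC)cc1`, a three-atom chain that runs from C3 through N2 to C7. C3, at one end of the chain, carries a para-methoxyphenyl ring. N2, in the middle, bears a formal positive charge. C7, at the other end, is a methylene carbon with a formal negative charge. The alkyne is `N#C[C:9]#[C:6]C#N`, in which C9 and C6 are joined by a triple bond and each carries one cyano group. The two halves of this molecule are alike as drawn, and exchanging C9 and C6 gives the same product. That product is `COc1ccc([C:3]2=[N:2][CH2:7][C:6](C#N)=[C:9]2C#N)cc1`, a single neutral molecule that holds every atom of both reactants. Its five-membered ring contains N2 and four carbons, C3, C7, C6 and C9. The formal charges of the ylide are absent from it. The triple bond of the ylide appears in the ring as a double bond to nitrogen, and C9-C6 appears as a double bond between the two cyano-bearing carbons. The aryl-bearing carbon is now bonded to a cyano-bearing carbon, and the methylene carbon is bonded to the other. In this class two molecules become one; both reaction energies are taken between the separate, relaxed molecules of the two sides, the reactant side's energy being taken off the product side's; the level is B3LYP-D3(BJ)/def2-SVP in the gas phase, for geometries and harmonic frequencies too; each species counts as an ideal gas at 1 atm, 298.15 K. The correction of this step is +16.5 kcal/mol: its reaction energy is -94.0 kcal/mol in electronic energy and -77.5 kcal/mol in free energy. Two molecules end as one, so free motion has turned into vibration: the entropy term alone comes to +13.2 kcal/mol; zero-point energy and thermal enthalpy make up the other +3.3 kcal/mol of the correction. Over all 22,021 computed steps in which two molecules become one, whatever their class, none larger than 28 non-hydrogen atoms, around a median of +18.1 kcal/mol, four in five of the corrections lie from +16.1 kcal/mol to +19.7 kcal/mol; a step of an unknown class can go by this: add 18.1 kcal/mol to its electronic reaction energy, give or take 2.0 kcal/mol. That count is mostly of cycloadditions, though, and a whole class of any kind can lie outside its margin, often at about 15 kcal/mol. +19.5 kcal/mol is the median correction of 296 counted steps of this one class; four in five of them lie from +18.7 kcal/mol to +20.5 kcal/mol; this step lies under that range. To estimate the reaction energy in free energy of a further step of this class, add 19.5 kcal/mol to its electronic reaction energy and allow 1.0 kcal/mol (how far that range reaches from its median); it is the correction's spread that the margin measures: how accurate the reaction energy is at this level is another matter. Worked on this step, the rule by the count of molecules gives -75.9 kcal/mol; computed: -77.5 kcal/mol; 1.6 kcal/mol apart, inside the count's margin of 2.0 kcal/mol. The class's rule on this step: -94.0 kcal/mol plus 19.5 kcal/mol gives -74.5 kcal/mol, 3.0 kcal/mol from the computed -77.5 kcal/mol, outside the class's margin of 1.0 kcal/mol; here the coarser rule comes nearer. This step's electronic reaction energy is better taken from ωB97M-V/def2-TZVP, which on the same geometries gives -101.6 kcal/mol.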